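Question: what happens to the ring-forming step `[CH2:8]=[O+:1][O-:9].CC(C)(C)[CH:6]=[CH2:2]>>CC(C)(C)[C@@H:6]1[CH2:8][O:1][O:9][CH2:2]1` when the group on C6 is exchanged, tert-butyl for 3-thienyl?

The single change is that group. C6 carries tert-butyl in `[CH2:2]=[CH:6]C(C)(C)C` and 3-thienyl in `[CH2:2]=[CH:6]c1ccsc1`, and the other molecule, `C=[O+][O-]`, is the same in both reactions. The tert-butyl group joins C6 through a saturated carbon bearing three methyl groups; the 3-thienyl group joins it through a carbon of a sulfur-containing five-membered ring.

C6 is itself a reacting atom: the new bond C8-C6 forms on it, and the new bond O9-C2 forms on its neighbour C2. In the same step, C6-C2 drops to a single bond and C8-O1 drops to a single bond. The drawn product `CC(C)(C)C1COOC1` is a five-membered ring holding two adjacent oxygen atoms, and its 3-thienyl counterpart is `c1cc(C2COOC2)cs1`.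

Three questions are open. What does the exchange do to the barrier? Does a change on C6 bear on C8-C6, the bond at that atom, in a way that O9-C2, the bond at its neighbour, escapes? Where does each reaction end?

For the energies, barriers are counted from the separated molecules; unless something else is named they are given in electronic energy, in the gas phase, at ωB97M-V/def2-TZVP//B3LYP-D3(BJ)/def2-SVP. Turning to the barrier itself, from the tert-butyl member to the 3-thienyl member the barrier in electronic energy above the separated molecules at ωB97M-V/def2-TZVP//B3LYP-D3(BJ)/def2-SVP in the gas phase goes down by 2.8 kcal/mol, from -0.2 kcal/mol to -3.0 kcal/mol.

Now the transition states, each of them exo in shape. Bond orders are Wiberg bond orders in the IAO basis, at B3LYP-D3(BJ)/def2-SVP. The bond at the changed atom is the one to ask about, and then its partner bond at C2: how far has each come in the two members? C8-C6 and O9-C2 are about equally far along at the transition state of the tert-butyl member. For the other structure, at the transition state of the 3-thienyl member, O9-C2 and C8-C6 are about equally far along. Along the reaction path, the transition state is early in both members. Set side by side, the two members are about the same in the mean share of their change in bond order that the two forming bonds have made, the share of its change in bond order that C8-C6 has made, the share of its change in bond order that O9-C2 has made and the synchronicity, all at the transition state.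

Where does the step end? The reaction energy in electronic energy between the separate, relaxed molecules of the two sides at ωB97M-V/def2-TZVP//B3LYP-D3(BJ)/def2-SVP in the gas phase for the tert-butyl member, -70.0 kcal/mol, is lower than that for the 3-thienyl member, -68.6 kcal/mol.

The geometry's own level closes the answer: the barrier in electronic energy above the separated molecules at B3LYP-D3(BJ)/def2-SVP in the gas phase for the 3-thienyl member, -6.0 kcal/mol, is lower than that for the tert-butyl member, -3.7 kcal/mol.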